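Exam question: for the step below, what barrier and what reaction energy does each of three levels of theory give on one set of optimised structures?

The bonds that have to be made and broken stand in `C[CH:8](O)[NH:4][NH:5][CH3:2]>>[H]/[N:5]=[NH+:4]\[C-:8](C)O.[CH4:2]`: C2-H8 forms, C8-H8 breaks and C2-N5 breaks. In the reactant, `C[CH:8](O)[NH:4][NH:5][CH3:2]`, C8 carries a methyl group, a hydroxyl group, H8 and N4; N4 is joined to N5, and N5 to the methyl carbon C2. So H8 passes from C8 to C2, and C2 parts from N5. The products are `C`, which is methane, and `[H]/[N:5]=[NH+:4]\[C-:8](C)O`, drawn with a positive charge on N4 and a negative charge on C8.

Three questions are open. How high is the barrier of this step at each level? What reaction energy belongs with it? By how much do the levels differ?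

The saddle point and the minima on both sides were optimised at B3LYP-D3(BJ)/def2-SVP, and each other level is a single point on those structures. For what comes next, unless something else is named, an energy here is an electronic energy at B3LYP-D3(BJ)/def2-SVP in the gas phase, and a barrier is counted from the minimum at the reactant end of the path.

Starting with the level of the structures themselves, the calculation finds a barrier in electronic energy above the minimum at the reactant end of the path at B3LYP-D3(BJ)/def2-SVP in the gas phase that comes to 68.7 kcal/mol. The path between its two ends has a reaction energy in electronic energy between the minima at the two ends of the path at B3LYP-D3(BJ)/def2-SVP in the gas phase that comes to 23.1 kcal/mol.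

The second level keeps the basis set and leaves out the dispersion term. The step now has a barrier in electronic energy above the minimum at the reactant end of the path at B3LYP/def2-SVP//B3LYP-D3(BJ)/def2-SVP in the gas phase that comes to 69.1 kcal/mol. For the two ends of the path, the calculation has a reaction energy in electronic energy between the minima at the two ends of the path at B3LYP/def2-SVP//B3LYP-D3(BJ)/def2-SVP in the gas phase that comes to 22.0 kcal/mol. What, then, is the share of the dispersion term in the barrier? At B3LYP-D3(BJ)/def2-SVP, in electronic energy, the D3(BJ) dispersion term moves the barrier, counted from the minimum at the reactant end of the path, by 0.3 kcal/mol, which counts as about the same.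

The third level brings another functional and another basis set to the same structures. On them the step has a barrier in electronic energy above the minimum at the reactant end of the path at ωB97M-V/def2-TZVP//B3LYP-D3(BJ)/def2-SVP in the gas phase that comes to 76.7 kcal/mol. Its two ends are separated by a reaction energy in electronic energy between the minima at the two ends of the path at ωB97M-V/def2-TZVP//B3LYP-D3(BJ)/def2-SVP in the gas phase that comes to 28.4 kcal/mol. The remaining question is the size of the shift against the level of the structures: set against B3LYP-D3(BJ)/def2-SVP, ωB97M-V/def2-TZVP//B3LYP-D3(BJ)/def2-SVP raises the barrier, counted from the minimum at the reactant end of the path, by 8.0 kcal/mol, both in electronic energy in the gas phase.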